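`O=c1o[cH:5][cH:6][cH:1][cH:7]1.C[C:8](C)=[CH2:2]`

What has to happen at the bonds C7-C2 and C5-C8 in `O=c1o[cH:5][cH:6][cH:1][cH:7]1.C[C:8](C)=[CH2:2]>>C[C:8]1(C)[C@H:5]2OC(=O)[C@H:7]([CH:1]=[CH:6]2)[CH2:2]1`, and what barrier does this step have?

The step drawn here, read from left to right, is a Diels-Alder reaction of a 2-pyrone with an alkene.

Two bonds have to be made, C7-C2 and C5-C8, and no bond breaks outright. The pyrone `O=c1[cH:7][cH:1][cH:6][cH:5]o1` is a six-membered ring of one oxygen and five carbons, and its diene runs through C5, C6, C1 and C7, each of which carries one hydrogen. C5 is bonded to the ring oxygen, and C7 to the carbonyl carbon. The alkene `[CH2:2]=[C:8](C)C` has a methylene end at C2, while C8 bears two methyl groups. C7 therefore takes the methylene end, and C5 takes the carbon with the two methyl groups. C2-C8 drops to a single bond, as do C7-C1 and C6-C5, and C1-C6 rises to a double bond. The product `C[C:8]1(C)[CH2:2][C@H:7]2[CH:1]=[CH:6][C@@H:5]1OC2=O` is bicyclic: a new six-membered carbon ring runs through C5, C6, C1, C7, C2 and C8, with C5 and C7 as its bridgeheads.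

Electronic energies in the gas phase, barriers from the separated molecules; both levels on geometries from B3LYP-D3(BJ)/def2-SVP.

From B3LYP/def2-SVP to B3LYP-D3(BJ)/def2-SVP this step's barrier goes from 29.5 kcal/mol to 18.5 kcal/mol: by -11.0 kcal/mol.

Its class, 180 steps computed alike, has a median of -12.4 kcal/mol for that change, with eight of ten from -13.5 kcal/mol to -11.0 kcal/mol: this step lies at the upper edge of that span.

Take the barrier at B3LYP/def2-SVP of a next step computed alike and add the median of its class; the barrier at B3LYP-D3(BJ)/def2-SVP should lie within 1.4 kcal/mol of that: the sum lay that near in eight of ten or more of the steps counted.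

Taken as it is, this step's barrier at B3LYP/def2-SVP misses the one at B3LYP-D3(BJ)/def2-SVP by 11.0 kcal/mol; the class's median added gives a sum of 17.1 kcal/mol, 1.4 kcal/mol away: within the allowance.

This step belongs to the 180 steps counted.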